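`C=[CH:5]C.[H]/N=[CH:7]/[NH:2]O`

Bonds to settle for this step: C5-C7 forms, H5-N2 forms, C5-H5 breaks and N2-C7 breaks, in `C=[CH:5]C.[H]/N=[CH:7]/[NH:2]O>>[H]/N=[CH:7]/[C:5](=C)C.O[NH2:2]`. The bonds that change in this step: a carbon-carbon bond forms, a hydrogen-nitrogen bond forms, a carbon-hydrogen bond breaks and a carbon-nitrogen bond breaks; the members of its class, steps that start from two molecules, drawn from a public data set and recomputed here, share this pattern. The sorting looks at the changing bonds and at which of them share an atom, at nothing beyond in the molecules; the members hold up to 10 non-hydrogen atoms.

The left-hand molecule is propene, and the reacting carbon is its middle one. C5 is double-bonded to the methylene end, single-bonded to the methyl group, and carries H5 as its only hydrogen. The other molecule is built around a single carbon. C7 carries one hydrogen, a double bond to an imine nitrogen that bears its own hydrogen, and a single bond to N2. N2 carries one hydrogen and a hydroxyl group. Neither molecule has a ring or a formal charge as drawn. Each bond that forms links atoms from different molecules, and each bond that breaks lies inside one molecule: C5-H5 in propene, N2-C7 in its partner. At the saddle point C5, H5, N2 and C7 form a ring of four atoms. New in the products: C5 bears C7 where it bore H5, giving an imine with C7 joined to the alkene carbon, and N2 bears the former H5 where it bore C7, giving hydroxylamine with two hydrogens on N2.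

One level throughout, B3LYP-D3(BJ)/def2-SVP, gas phase, geometries and harmonic frequencies included; in this class two molecules meet at the saddle point; each barrier is taken from the separated molecules. A barrier with zero-point energy is the electronic barrier plus the change in the energy that vibrations retain at absolute zero. This step's barrier: 71.8 kcal/mol in electronic energy, 70.2 kcal/mol with zero-point energy; the correction is -1.6 kcal/mol. Four in five of 130 counted steps of the class show a correction from -2.6 kcal/mol to -0.4 kcal/mol, median -1.6 kcal/mol; this step's correction lies inside that range. With 1.6 kcal/mol taken off, the electronic barrier met the barrier with zero-point energy within 1.2 kcal/mol in at least four of five counted steps; the same serves for a further step of the class. 71.8 kcal/mol less 1.6 kcal/mol leaves 70.2 kcal/mol; computed: 70.2 kcal/mol; the gap, 0.0 kcal/mol, lies inside the margin.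

How often such an estimate holds was counted on some computed cases of the class; for further cases it may hold less often.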